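The diene `[CH2:5]=[CH:7][CH:9]=[CH2:6]` carries no substituent: C5 and C6 are its two methylene ends, and C7 and C9 are its inner carbons. The dienophile `COC(=O)[C:3](Br)=[CH2:8]` is a different case, with all of its substitution on one alkene carbon. C3 bears both a bromine atom and the ester group, a methyl ester joined through its carbonyl carbon, while C8, the other end of that double bond, is a bare methylene end. The reaction is `[CH2:5]=[CH:7][CH:9]=[CH2:6].COC(=O)[C:3](Br)=[CH2:8]>>COC(=O)[C@:3]1(Br)[CH2:6][CH:9]=[CH:7][CH2:5][CH2:8]1`. Two bonds form, C5-C8 and C6-C3, and they join the two molecules into a six-membered ring. C7-C9 rises to a double bond. C5-C7 drops to a single bond, C9-C6 drops to a single bond and C8-C3 drops to a single bond. In the ring, C3 has bromine, the ester group, C6 and C8 as its four neighbours, and it is a stereocentre.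

The bonds are the same on both paths, and the paths go by two names, exo and endo. The exo path is drawn leading to `COC(=O)[C@:3]1(Br)[CH2:6][CH:9]=[CH:7][CH2:5][CH2:8]1` and the endo path to `COC(=O)[C@@:3]1(Br)[CH2:6][CH:9]=[CH:7][CH2:5][CH2:8]1`, but these two structures are mirror images, and each path gives both. The open question concerns the two groups on C3.

The forecaster reasoned that one of these groups would have to lie endo on either path. It expected that bromine in that place would repel the pi density of the diene. It expected that the ester group in that place would gain a small stabilization. It thought that the ester group would twist partly out of conjugation on a carbon with two groups. It reasoned that polarizable bromine would stay there with no great penalty. The forecaster concluded that these effects would largely offset each other and that the two barriers would come out about the same.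

Barriers are counted from the separated molecules; unless something else is named they are given in electronic energy, in the gas phase, at ωB97M-V/def2-TZVP//B3LYP-D3(BJ)/def2-SVP. The blind forecast that the two barriers would come out about the same holds: the barrier in electronic energy above the separated molecules at ωB97M-V/def2-TZVP//B3LYP-D3(BJ)/def2-SVP in the gas phase on the endo path, 16.7 kcal/mol, and that on the exo path, 17.5 kcal/mol, are about the same. Put as a gap, the barrier in electronic energy above the separated molecules at ωB97M-V/def2-TZVP//B3LYP-D3(BJ)/def2-SVP in the gas phase of the exo path and that of the endo path lie 0.8 kcal/mol apart, which counts as about the same. The endo path and the exo path lie too close to name a winner.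

What do the two saddle points look like? On both paths the reacting atoms form a ring of six atoms and the diene is s-cis. The next questions concern bond orders and charges, and the bond orders are of Wiberg's kind, in the IAO basis and the charges are IAO charges, at B3LYP-D3(BJ)/def2-SVP. How far along the path do the saddle points stand? The transition state is early in both paths. And how do C5-C8 and C6-C3 stand against each other? At the endo transition state, C5-C8 is further along than C6-C3, and at the exo transition state, C6-C3 is less advanced than C5-C8. What of the two paths compared with each other? Set side by side, the two paths are about the same in the share of its change in bond order that C5-C8 has made, the share of its change in bond order that C6-C3 has made, the charge on C5, the charge on C6, the charge on C8 and the charge on C3, all at the transition state.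

Past the saddle points lie the two ring products, and the reaction energy in electronic energy between the separate, relaxed molecules of the two sides at ωB97M-V/def2-TZVP//B3LYP-D3(BJ)/def2-SVP in the gas phase on the endo path, -50.4 kcal/mol, and that on the exo path, -50.3 kcal/mol, are about the same. The small gap between these enantiomers can only come from the conformers computed. Beside the barriers already given stands one other pair: the barrier in electronic energy above the separated molecules at B3LYP-D3(BJ)/def2-SVP in the gas phase on the exo path, 10.9 kcal/mol, is higher than that on the endo path, 9.7 kcal/mol.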